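`C1N(c2c(NCC(C)C)cccn2)CCN(C(c2nc[c:1](cc2)[C:4]([NH:6][c:2]2[n:7]cccc2O)=[O:5])=O)C1`

The moving part is the bond C4-N6, which ties the carbonyl carbon C4 to the amide nitrogen N6 in this molecule: `C1N(c2c(NCC(C)C)cccn2)CCN(C(c2nc[c:1](cc2)[C:4]([NH:6][c:2]2[n:7]cccc2O)=[O:5])=O)C1`

No bond forms or breaks: this is a turn around the carbon-nitrogen bond of an N-aryl amide. C4 bears O5 and hangs from C1 of a pyridine ring, while N6 bears H6 and the ring carbon C2 of a hydroxypyridine, in which N7 and the hydroxyl-bearing carbon flank C2. The acyl pyridine ring also carries a further carbonyl on a piperazine ring, and that piperazine ring ends in another pyridine ring with an isobutylamino group. Both energies and geometries were obtained with a neural network potential named OrbMol v2.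

The forecast saw a note on the starting form, the drawing and the kind of step, and no number; from these it took the start for the usual secondary amide arrangement, with the ring carbon C2 on the oxygen side and H6 pointing away from O5. It judged this form especially stable, reasoning that the hydroxyl next to C2 could donate a hydrogen bond to O5, closing a ring, holding the hydroxypyridine nearly coplanar with the amide and leaving N7 on the side of H6 with little steric strain. Rotation about C4-N6, it argued, would break the overlap between the nitrogen lone pair and the carbonyl and pull the hydroxyl away from O5, so the saddle point had to pay for lost resonance and a lost hydrogen bond together. Part of that cost seemed recoverable, as the freed lone pair could spread into the electron-poor pyridine ring and the hydroxyl could still interact weakly with N6 or the turned carbonyl. The forecaster weighed the electron-poor acyl ring on C4, which sharpened the amide's demand for the lone pair and pushed the barrier up a little, against the aryl group on N6, which brought it down relative to an alkyl amide. It then started from a plain anilide-type amide in the gas phase and added an allowance for the lost hydrogen bond. At the saddle point it pictured C4-N6 stretched almost to a single bond, with N6 somewhat pyramidal.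

Numbers mean gas-phase electronic energy, measured from the first minimum. The calculation locates a saddle point 9.7 kcal/mol above the start. The path was traced from a single starting conformer. The guess of 21.0 kcal/mol for the barrier lay 11.3 kcal/mol too high. The end minus the start is 0.6 kcal/mol, too little to call one the lower.

The path runs between two arrangements of N6 about the carbonyl. The side of O5 is held by C2 at the outset and by H6 at the finish. Two torsions follow this exchange. The torsion O5-C4-N6-H6 moves from about 150° at the outset to 54° at the top and to about 15° at the finish. At the outset the torsion O5-C4-N6-C2 is about 5°, at the top -71°, at the finish about -165°. At the top both groups on N6 lean toward O5, one on each face of the carbonyl plane. The bond lengths come next. C4-N6 is 1.38 Å at the outset, 1.45 Å at the top and 1.37 Å at the finish. For the axis at the transition state the forecast came to 1.43 Å, 0.02 Å too short. C4-O5 is 1.21 Å at the outset, 1.20 Å at the top and 1.21 Å at the finish. The sum of the three bond angles at N6 reads about 335° at the top, against 352° at the outset and 360° at the finish. Just one of the two paths over the top was calculated. A turn about C1-C4 comes with the motion. A turn about N6-C2 comes with the motion. The twist about N6-C2 (zero when flat) goes from about 55° at the outset to about 40° at the top and to about 45° at the finish. In this starting conformer the hydroxypyridine is thus more twisted than the nearly coplanar ring that the forecaster pictured. OrbMol v2 was trained to match ωB97M-V/def2-TZVPD.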